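The pentafluorophenyl member: `C[C:2]#[C:8]C.Fc1c(F)c(F)c([S:9][OH:1])c(F)c1F>>C/[CH:2]=[C:8](\C)[S@:9](c1c(F)c(F)c(F)c(F)c1F)=[O:1]`

The dimethoxymethyl member: `C[C:2]#[C:8]C.COC(OC)[S:9][OH:1]>>COC(OC)[S@@:9](/[C:8](C)=[CH:2]/C)=[O:1]`

Taken from left to right as drawn, each of the two reactions is a syn addition of a sulfenic acid to an alkyne over five centres, giving the vinyl sulfoxide.

One swap separates the two drawings: the group on S9 is a pentafluorophenyl ring in the pentafluorophenyl member and a dimethoxymethyl group in the dimethoxymethyl member. The ring has six carbons, with fluorine on five of them and S9 on the sixth. The dimethoxymethyl group is one carbon carrying two methoxy groups and a hydrogen, with S9 as its remaining neighbour.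

Everything else about the two drawings reads the same way, so one description does for both. The left-hand side is two separate molecules. One is the alkyne `C[C:2]#[C:8]C`, with C2 and C8 joined by a triple bond and a methyl group on each. The other is the sulfenic acid, where S9 is bonded to the varied group and to O1, and O1 carries H1.

The right-hand side is one molecule, the vinyl sulfoxide. It has two bonds that the left-hand side lacks, C2-H1 and C8-S9, and O1-H1 is gone. C2-C8 is drawn as a double bond here, and the sulfur-oxygen bond is drawn double as well, where the left-hand side has it single.

The varied group sits directly on S9, an atom whose bonds change, on both sides of each reaction.

The same structures, optimised at B3LYP-D3(BJ)/def2-SVP, are used for both kinds of energy, and the harmonic frequencies come from that level; either member's reaction energy is a difference between the separate, relaxed molecules of the two sides: right-hand side less left-hand side; which member has the lower, that is the more negative, reaction energy is said only for differences above 1.0 kcal/mol; the four reaction energies are computed at B3LYP-D3(BJ)/def2-SVP for the gas phase; each free energy is that of ideal gases at 1 atm and 298.15 K; two molecules end as one in both reactions: translation and rotation are given up for vibration, a loss of entropy that the free energy counts and the electronic energy does not.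

The pentafluorophenyl member's reaction energy in electronic energy amounts to -19.3 kcal/mol, the dimethoxymethyl member's to -23.1 kcal/mol; the dimethoxymethyl member's reaction energy is the lower of the two, by 3.8 kcal/mol.

For the reaction energy in free energy the calculation returns -5.0 kcal/mol for the pentafluorophenyl member and -8.7 kcal/mol for the dimethoxymethyl member; the two differ by 3.7 kcal/mol, with the dimethoxymethyl member the lower.

The dimethoxymethyl member's reaction energy less the pentafluorophenyl member's equals the energy of an exchange on paper, in which the dimethoxymethyl member's reaction runs forwards and the pentafluorophenyl member's backwards.

The pentafluorophenyl member's reaction energy shifts by +14.3 kcal/mol between electronic energy and free energy; the dimethoxymethyl member's shifts by +14.4 kcal/mol; with its sign, the difference is -3.8 kcal/mol before and -3.7 kcal/mol after the change, 0.1 kcal/mol apart.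

The count for this class covers 279 pairs built from 200 reactions: a reaction energy shifts by 14.5 kcal/mol in the median, a difference by 0.4 kcal/mol (sizes only); eight in ten differences change by 0.7 kcal/mol at most; 191 pairs can be ranked in electronic energy, and in free energy the ranking is unchanged in 178, reversed in none and lost, as too close, in 13; this pair was itself counted for the class.

If a further pair from the class is to be judged, the difference in electronic energy serves as the estimate in free energy, to within 0.7 kcal/mol eight times out of ten; of the 191 ranked pairs the ranking survives in 178; one reaction energy alone shifts by 14.5 kcal/mol in the median, at least double the 0.4 kcal/mol of a difference; the accuracy of the harmonic treatment is not what these counts test.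

In this pair the difference changes by 0.1 kcal/mol, within the rule's 0.7 kcal/mol; the dimethoxymethyl member stays the lower member, in electronic energy and in free energy.

How often such an estimate holds was counted on some computed cases of the class; for further cases it may hold less often.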